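Which bonds have to be made and broken among the labelled atoms of `CC(=O)OC[C:2](=[C:5]=[O:4])[C:1](C)=[O:10].FC(F)(F)[CH:6]=[O:3]>>CC(=O)OC[C:2]1=[C:1](C)[O:10][C@H:6](C(F)(F)F)[O:3][C:5]1=[O:4]`?

The step drawn here, read from left to right, is a [4+2] cycloaddition of an alpha-oxoketene with a carbonyl compound to a 1,3-dioxin-4-one.

Two bonds have to be made: O10-C6 and C5-O3. The drawn structures show no bond lost outright, and the remaining changes are changes of bond order.

What are the two molecules? One is a ketene: C2 is double-bonded to C5, and C5 is double-bonded to O4. C2 also carries two substituents. One is an acetoxymethyl group, attached through its methylene carbon. The other is an acetyl group, whose carbonyl carbon is C1, with a methyl group on C1 and O10 as its oxygen. The other molecule is an aldehyde: C6 bears one hydrogen and a trifluoromethyl group and is double-bonded to O3.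

Which atoms meet? O10, the acetyl oxygen, bonds to the aldehyde carbon C6, and O10-C6 forms. O3, the aldehyde oxygen, bonds to the central ketene carbon C5, and C5-O3 forms. The chain O10, C1, C2, C5 thus gains the pair C6 and O3 across its ends.

What becomes of the double bonds? C6-O3 drops to a single bond. O10-C1 drops to a single bond. C2-C5 drops to a single bond. C1-C2 rises to a double bond.

What is new in the product? It has a six-membered ring holding two oxygens, O10 and O3, with C6 between them. C6 is now a stereocentre bearing its hydrogen and the trifluoromethyl group. C5 is now a ring carbonyl carbon, with O4 as its oxygen.

On geometries from B3LYP-D3(BJ)/def2-SVP throughout: electronic energies in the gas phase, with barriers from the complex of the two partners. Counted from the separated molecules this step's barrier at B3LYP/def2-SVP is 6.5 kcal/mol: the two first bind to a complex 3.3 kcal/mol below them, and it is from that complex that the climb to the saddle point starts; so the barriers here count from it. The depth of the complex is no sharp number here: in a double-zeta basis close partners borrow each other's basis functions, and that lowers both the complex and the transition state by a few kcal/mol against the separated molecules.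

9.8 kcal/mol at B3LYP/def2-SVP, 10.8 kcal/mol at B3LYP-D3(BJ)/def2-SVP: this step's barrier moves by +1.0 kcal/mol between the two. Of its class 248 steps are computed alike: for them that move has a median of -0.7 kcal/mol, and eight of ten lie between -1.7 kcal/mol and +1.4 kcal/mol: this step lies inside that span. Add the class's median to a barrier at B3LYP/def2-SVP: in eight of ten or more of these steps the sum lay within 2.1 kcal/mol of the barrier at B3LYP-D3(BJ)/def2-SVP; on a next step of the class allow for as much. On this step itself 9.8 kcal/mol with the median added gives 9.1 kcal/mol, 1.7 kcal/mol from the 10.8 kcal/mol at B3LYP-D3(BJ)/def2-SVP: within that allowance; with nothing added the two barriers lie 1.0 kcal/mol apart; this step is itself among the 248 steps counted.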